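Groups on and next to the reacting atoms, straight from the drawing: `[H]/[N:4]=[C:1](\C)[CH:8](C)[CH:5](C)[NH:9]N>>C/[CH:5]=[N:9]\N.C/[C:1]([NH2:4])=[CH:8]/C`.

The bonds that change in this step: a hydrogen-nitrogen bond forms, a carbon-carbon bond breaks, a hydrogen-nitrogen bond breaks, a carbon-carbon single bond becomes a double bond, a carbon-nitrogen single bond becomes a double bond and a carbon-nitrogen double bond becomes a single bond; the members of its class, steps that start from one molecule, drawn from a public data set and recomputed here, share this pattern. In the steps of one class the same bonds change and the same ones share an atom; the members have at most 10 non-hydrogen atoms.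

The reactant is one open-chain molecule with an imine at one end and a hydrazine at the other. C1 is the imine carbon: it carries a methyl group and is double-bonded to N4, and N4 bears one hydrogen. C8 is bonded to C1 and carries a methyl group and one hydrogen. C5 is bonded to C8 and also carries a methyl group and one hydrogen. N9 sits on C5 and bears an amino group plus the hydrogen H9.

Now the changes. H9-N9 breaks and N4-H9 forms, so H9 ends up on N4. C8-C5 breaks, and that splits the chain into two molecules. C5-N9 rises to a double bond, C1-C8 rises to a double bond, and C1-N4 drops to a single bond. At the saddle point, N4, C1, C8, C5, N9 and H9 make up a ring of six atoms.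

One product is a hydrazone, new in it the double bond C5-N9. The other is an enamine, new in it the double bond C1-C8, with N4 now an amino group on C1.

Electronic energies in the gas phase, barriers from the minimum at the reactant end of the path; both levels on geometries from B3LYP-D3(BJ)/def2-SVP. The barrier of this step: 35.1 kcal/mol at B3LYP/def2-SVP; 34.8 kcal/mol at B3LYP-D3(BJ)/def2-SVP; the move, -0.3 kcal/mol. In its class, 46 steps computed alike, the same change comes to -0.7 kcal/mol in the median and to between -1.4 kcal/mol and -0.2 kcal/mol in eight of ten: this step lies inside that span. What to allow for on a next step of this class computed alike: 0.7 kcal/mol around the barrier at B3LYP/def2-SVP with the class's median added, as in eight of ten or more of these steps. Taken as it is, this step's barrier at B3LYP/def2-SVP misses the one at B3LYP-D3(BJ)/def2-SVP by 0.3 kcal/mol; the sum with the median, 34.4 kcal/mol, is 0.4 kcal/mol off, within the allowance; on this step the median added makes the miss larger, not smaller. This step is itself among the 46 steps counted. With the geometries unchanged, a better level, ωB97M-V/def2-TZVP, gives this step a barrier of 42.5 kcal/mol.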